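Let us put the step on the board: `COC(=O)[C:4](/[CH:5]=[N:9]/c1ccccc1OC)=[N+:1]=[N-:6]>>COC(=O)[c:4]1[cH:5][n:9](-c2ccccc2OC)[n:6][n:1]1`.

The forecaster reasoned that the imine nitrogen N9 would use its lone pair as the nucleophile and that the terminal diazo nitrogen N6 would be the electrophile. As drawn, from left to right, this step is a ring closure of an alpha-diazoimine to a 1,2,3-triazole.

Before we go on, we read the drawing together. C4 carries the ester group and is joined to C5 on one side and to the diazo nitrogen N1 on the other. N1 is bonded to the terminal nitrogen N6. As drawn, N1 bears the formal positive charge and N6 the formal negative one. C5 is the imine carbon, doubly bonded to N9, and N9 bears the aryl ring with its ortho methoxy group. On the product side, N9-N6 is the new bond. The drawn product has a five-membered ring.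

We go back to the line of reasoning. The forecaster argued that the ester group on C4 should make N6 more receptive and lower the barrier. The forecaster judged that the aryl group on N9 would have a modest effect, since that ring would have to rotate out of conjugation during the closure. Part of the barrier should be conformational, since N9 and N6 would have to come onto the same side of C5-C4. The rest should be the bond formation itself, expected to run smoothly and in concert within a cyclic array of electrons. The forecaster concluded that this closure would be easy. The forecaster pictured N9-N6 at the transition state as a partly formed bond, somewhere between the open starting distance and the product length. It concluded that the transition state would be central.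

Now we turn to the calculation. The level is ωB97M-V/def2-TZVP//B3LYP-D3(BJ)/def2-SVP in the gas phase and the energies are given in electronic energy, unless something else is named; a barrier is counted from the reactant at its lowest located minimum. We begin at the top of the path, where the optimised transition state has a single imaginary frequency of 135i cm-1. For the climb to that point we write down a barrier in electronic energy above the reactant at its lowest located minimum at ωB97M-V/def2-TZVP//B3LYP-D3(BJ)/def2-SVP in the gas phase that comes to 7.9 kcal/mol. The blind forecast of 17.0 kcal/mol for the barrier in electronic energy above the reactant at its lowest located minimum at ωB97M-V/def2-TZVP//B3LYP-D3(BJ)/def2-SVP in the gas phase came out 9.1 kcal/mol too high. For the step as a whole we note a reaction energy of -20.3 kcal/mol in electronic energy between the separate, relaxed molecules of the two sides at ωB97M-V/def2-TZVP//B3LYP-D3(BJ)/def2-SVP in the gas phase.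

We turn to the new bond and write the two distances side by side on the board. The path ends with an N9-N6 distance of 1.37 Å at the product end of the path, and the optimised structure at the top has an N9-N6 distance of 2.29 Å at the transition state. The forecast of 2.05 Å for N9-N6 came out 0.24 Å too short.

Next we look at the electrons. Charges are IAO charges and bond orders are Wiberg bond orders in the IAO basis, at B3LYP-D3(BJ)/def2-SVP. For N9 we set side by side -0.31 e on N9 at the reactant end of the path and -0.24 e on N9 at the transition state. For N6 the same pair of points gives -0.04 e on N6 at the reactant end of the path and -0.02 e on N6 at the transition state.

How far have the bonds come? Around the closing ring we read a bond order of 1.15 for C5-C4, a bond order of 1.68 for N9-C5 and a bond order of 2.26 for N1-N6. For the new bond we read a bond order of 0.29 for N9-N6. N9-N6 has made 22% of its change in bond order. The blind forecast that the transition state would be central does not hold: this is an early transition state.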